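Asked: which bonds change in `C[C:6]#[N+:9][CH2-:3].COc1ccccc1[C:4]#[C:5]C>>COc1ccccc1[C:4]1=[C:5](C)[CH2:3][N:9]=[C:6]1C`, and how does the barrier of this step stand among the steps of its class? On the left of the arrow, C6 carries a methyl group and a triple bond to N9, which bears the positive formal charge; N9 also holds C3, a methylene end with the negative formal charge. In the second molecule, the triple bond C4-C5 has a methyl group on C5 and a phenyl ring on C4, and that ring carries a methoxy group on the carbon next to the one bonded to C4. As drawn, from left to right, this step is a 1,3-dipolar cycloaddition of a nitrile ylide to an alkyne. Two bonds form: C6-C4 joins the carbon of the ylide that bears its methyl group to the alkyne carbon that bears the aryl ring, and C3-C5 joins the methylene end to the alkyne carbon that bears the other methyl group. The product holds a new ring of five atoms, C4, C5, C3, N9 and C6, with the formal charges of N9 and C3 gone. C4-C5 is a double bond in that ring, as is the carbon-nitrogen bond that was triple in the ylide, which links N9 to C6. Barriers from the separated molecules, in electronic energy, in the gas phase, on geometries optimised at B3LYP-D3(BJ)/def2-SVP. From B3LYP-D3(BJ)/def2-SVP to ωB97M-V/def2-TZVP this step's barrier goes from 5.9 kcal/mol to 8.7 kcal/mol: by +2.8 kcal/mol. In its class, 143 steps computed alike, the same change comes to +2.8 kcal/mol in the median and to between +2.2 kcal/mol and +3.5 kcal/mol in eight of ten: this step lies inside that span. What carries over to a next step computed alike is the barrier at B3LYP-D3(BJ)/def2-SVP plus the class's median, with an allowance of 0.7 kcal/mol, as an estimate of the barrier at ωB97M-V/def2-TZVP: of the steps counted, eight of ten or more bear that out. Left as it stands, this step's 5.9 kcal/mol at B3LYP-D3(BJ)/def2-SVP lies 2.8 kcal/mol from its barrier at ωB97M-V/def2-TZVP; adding the median gives 8.7 kcal/mol and leaves 0.0 kcal/mol: within the allowance. This step is one of the 143 steps counted.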